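Start with the drawing, since everything else must be argued from it: `Clc1cccc(-c2ccccc2[C:1]2=[CH:10][C:3](=[O:5])[C:2](=[O:8])[O:9]2)c1>>Clc1cccc(-c2ccccc2[C:1]([CH:10]=[C:3]=[O:5])=[O:9])c1.[C-:2]#[O+:8]`. The reactant has a five-membered ring. Its atoms are C1, C10, C3, C2 and O9. C1 carries the biaryl group, whose outer ring bears a chlorine, and C1 shares the ring double bond with C10. C3 carries O5 and C2 carries O8, so two carbonyl groups sit side by side in the ring. C2 also stands next to the ring oxygen O9.

What must change to reach the right-hand side? O9-C2 and C2-C3 break, and C2 leaves with O8 as carbon monoxide. O9-C1 rises to a double bond, C3-C10 rises to a double bond, and C10-C1 drops to a single bond.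

The step drawn here, read from left to right, is a loss of carbon monoxide from a furan-2,3-dione to an alpha-oxoketene.

What would one predict from this drawing, with no calculation at hand? The two bonds at C2 should be weakened already by the neighbouring carbonyl groups. The forecaster reasoned that the growing ketene and ketone pi systems would compensate for the bond breaking at a cyclic saddle point. The forecaster argued that the step would trade two single bonds and a ring for a very strong carbon-oxygen triple bond and two new double bonds. It expected that balance to stay uphill in electronic energy.

So what has to be known? The height of the saddle point comes before anything else, and a height means nothing until its terms are fixed: barriers are counted from the reactant at its lowest located minimum; unless something else is named they are given in electronic energy, in the gas phase, at ωB97M-V/def2-TZVP//B3LYP-D3(BJ)/def2-SVP. The calculation finds a barrier of 28.3 kcal/mol in electronic energy above the reactant at its lowest located minimum at ωB97M-V/def2-TZVP//B3LYP-D3(BJ)/def2-SVP in the gas phase. The blind forecast of 32.0 kcal/mol for the barrier in electronic energy above the reactant at its lowest located minimum at ωB97M-V/def2-TZVP//B3LYP-D3(BJ)/def2-SVP in the gas phase was 3.7 kcal/mol too high.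

Does the height depend on where the count begins? The path's own end yields a barrier of 27.5 kcal/mol in electronic energy above the minimum at the reactant end of the path at ωB97M-V/def2-TZVP//B3LYP-D3(BJ)/def2-SVP in the gas phase.

How much of the height hangs on the level of theory? Keeping the structures of the saddle point and of the minima on both sides as B3LYP-D3(BJ)/def2-SVP gave them, the barrier in electronic energy above the reactant at its lowest located minimum in the gas phase is 29.1 kcal/mol at B3LYP-D3(BJ)/def2-SVP, 25.6 kcal/mol at B3LYP-D3(BJ)/def2-TZVP, 30.2 kcal/mol at ωB97X-D/6-311+G(d,p), 34.1 kcal/mol at ωB97X-D/def2-SVP and 28.3 kcal/mol at ωB97M-V/def2-TZVP. Each of those values can also be set against the level that made the structures. In electronic energy in the gas phase, the change from B3LYP-D3(BJ)/def2-SVP to B3LYP-D3(BJ)/def2-TZVP//B3LYP-D3(BJ)/def2-SVP lowers the barrier, counted from the reactant at its lowest located minimum, by 3.5 kcal/mol. Likewise, in electronic energy in the gas phase, the change from B3LYP-D3(BJ)/def2-SVP to ωB97X-D/def2-SVP//B3LYP-D3(BJ)/def2-SVP raises the barrier, counted from the reactant at its lowest located minimum, by 5.0 kcal/mol. A third comparison remains: in electronic energy in the gas phase, the change from B3LYP-D3(BJ)/def2-SVP to ωB97X-D/6-311+G(d,p)//B3LYP-D3(BJ)/def2-SVP raises the barrier, counted from the reactant at its lowest located minimum, by 1.1 kcal/mol.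

What does a surrounding continuum do to the count? Going from the gas phase to a conductor-like polarizable continuum model of toluene at B3LYP-D3(BJ)/def2-SVP, in electronic energy, raises the barrier, counted from the reactant at its lowest located minimum, by 1.3 kcal/mol, and going from the gas phase to the SMD (solvation model based on density) continuum model of toluene at B3LYP-D3(BJ)/def2-SVP, in electronic energy, raises the barrier, counted from the reactant at its lowest located minimum, by 2.5 kcal/mol. Next, going from the gas phase to a conductor-like polarizable continuum model of acetonitrile at B3LYP-D3(BJ)/def2-SVP, in electronic energy, raises the barrier, counted from the reactant at its lowest located minimum, by 2.4 kcal/mol, and going from the gas phase to the SMD (solvation model based on density) continuum model of acetonitrile at B3LYP-D3(BJ)/def2-SVP, in electronic energy, raises the barrier, counted from the reactant at its lowest located minimum, by 3.4 kcal/mol.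

One question is left: where does the step lead? The step carries a 17.2 kcal/mol reaction energy in electronic energy between the minima at the two ends of the path at B3LYP-D3(BJ)/def2-SVP in the gas phase. The path ends with an 11.2 kcal/mol reaction energy in electronic energy between the minima at the two ends of the path at ωB97M-V/def2-TZVP//B3LYP-D3(BJ)/def2-SVP in the gas phase. The step shows a 13.6 kcal/mol reaction energy in electronic energy between the separate, relaxed molecules of the two sides at ωB97M-V/def2-TZVP//B3LYP-D3(BJ)/def2-SVP in the gas phase. The blind forecast of 8.0 kcal/mol for the reaction energy in electronic energy between the separate, relaxed molecules of the two sides at ωB97M-V/def2-TZVP//B3LYP-D3(BJ)/def2-SVP in the gas phase was 5.6 kcal/mol too low.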